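`CC(=O)c1ccc([C:1]([CH2:8][O:4][CH:9]=[CH2:6])=[CH2:2])cc1`

Look at the ring of six reacting atoms, C1, C2, C6, C9, O4 and C8, in the step `CC(=O)c1ccc([C:1]([CH2:8][O:4][CH:9]=[CH2:6])=[CH2:2])cc1>>CC(=O)c1ccc([C:1](=[CH2:8])[CH2:2][CH2:6][CH:9]=[O:4])cc1`. You can read the left side straight off the drawing: C1 carries the benzene ring with its acetyl group and is double-bonded to C2; C1 also holds C8; C8 holds O4; O4 holds C9; and C9 is double-bonded to C6. What has to happen across this ring? C6-C2 forms, and in the same step O4-C8 breaks. Around the rest of the ring, C9-O4 rises to a double bond, C8-C1 rises to a double bond, C6-C9 drops to a single bond and C1-C2 drops to a single bond. As drawn, from left to right, this step is a Claisen-type [3,3]-sigmatropic rearrangement of an allyl vinyl or allyl aryl ether, sulfide or amine. In the calculation, the saddle point holds those six atoms in a boat.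

So how high is the pass? When you quote "the barrier", which number do you mean? And what becomes of that number when you change the kind of energy, or the method on fixed structures?

We need a common footing: what follows is electronic energy at ωB97M-V/def2-TZVP on geometries from B3LYP-D3(BJ)/def2-SVP in the gas phase, with each barrier counted from the reactant at its lowest located minimum, wherever nothing else is named. On that footing, the calculation gives the step a barrier of 35.6 kcal/mol in electronic energy above the reactant at its lowest located minimum at ωB97M-V/def2-TZVP//B3LYP-D3(BJ)/def2-SVP in the gas phase.

Now walk through the kinds of energy, one at a time. What about zero-point energy? The step then has a barrier of 34.1 kcal/mol in electronic energy with zero-point energy above the reactant at its lowest located minimum at ωB97M-V/def2-TZVP//B3LYP-D3(BJ)/def2-SVP in the gas phase. Read as a shift, going from electronic energy to electronic energy with zero-point energy at B3LYP-D3(BJ)/def2-SVP in the gas phase lowers the barrier, counted from the reactant at its lowest located minimum, by 1.5 kcal/mol. Enthalpy comes next, and here you find a barrier of 33.8 kcal/mol in enthalpy above the reactant at its lowest located minimum at ωB97M-V/def2-TZVP//B3LYP-D3(BJ)/def2-SVP in the gas phase. As a shift, going from electronic energy to enthalpy at B3LYP-D3(BJ)/def2-SVP in the gas phase lowers the barrier, counted from the reactant at its lowest located minimum, by 1.8 kcal/mol.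

And free energy? The step carries a barrier of 35.0 kcal/mol in free energy (harmonic, 1 atm) above the reactant at its lowest located minimum at ωB97M-V/def2-TZVP//B3LYP-D3(BJ)/def2-SVP in the gas phase. Read the same way, going from electronic energy to free energy (harmonic, 1 atm) at B3LYP-D3(BJ)/def2-SVP in the gas phase moves the barrier, counted from the reactant at its lowest located minimum, by 0.6 kcal/mol: the two values count as about the same. What if the low modes get their own treatment? You then read a barrier of 34.7 kcal/mol in free energy (low modes after Grimme, 1 atm) above the reactant at its lowest located minimum at ωB97M-V/def2-TZVP//B3LYP-D3(BJ)/def2-SVP in the gas phase. As a shift, going from electronic energy to free energy (low modes after Grimme, 1 atm) at B3LYP-D3(BJ)/def2-SVP in the gas phase moves the barrier, counted from the reactant at its lowest located minimum, by 0.9 kcal/mol: the two values count as about the same.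

One more choice remains. A standard state, for a free energy of dissolved species, is the fixed reference concentration at which each species is taken to be present. Switch to that convention and you find a barrier of 35.0 kcal/mol in free energy (harmonic, 1 M) above the reactant at its lowest located minimum at ωB97M-V/def2-TZVP//B3LYP-D3(BJ)/def2-SVP in the gas phase. Beside it stands a barrier of 34.7 kcal/mol in free energy (low modes after Grimme, 1 M) above the reactant at its lowest located minimum at ωB97M-V/def2-TZVP//B3LYP-D3(BJ)/def2-SVP in the gas phase.

Now leave the structures alone and change the method. Keeping the structures of the saddle point and of the minima on both sides as B3LYP-D3(BJ)/def2-SVP gave them, the barrier in electronic energy above the reactant at its lowest located minimum in the gas phase is 30.7 kcal/mol at B3LYP-D3(BJ)/def2-SVP, 35.0 kcal/mol at ωB97X-D/6-311+G(d,p), 35.7 kcal/mol at ωB97X-D/def2-TZVP and 35.6 kcal/mol at ωB97M-V/def2-TZVP. Which way does each single comparison run? Set against B3LYP-D3(BJ)/def2-SVP, ωB97X-D/6-311+G(d,p)//B3LYP-D3(BJ)/def2-SVP raises the barrier, counted from the reactant at its lowest located minimum, by 4.3 kcal/mol; both barriers are in electronic energy in the gas phase. Next, set against B3LYP-D3(BJ)/def2-SVP, ωB97X-D/def2-TZVP//B3LYP-D3(BJ)/def2-SVP raises the barrier, counted from the reactant at its lowest located minimum, by 5.0 kcal/mol; both barriers are in electronic energy in the gas phase.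

Where does the step lead? It has a reaction energy that comes to -14.1 kcal/mol in electronic energy between the minima at the two ends of the path at ωB97M-V/def2-TZVP//B3LYP-D3(BJ)/def2-SVP in the gas phase. It also has a reaction energy that comes to -13.3 kcal/mol in electronic energy between the minima at the two ends of the path at B3LYP-D3(BJ)/def2-SVP in the gas phase.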